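`C[N-:3][N+:8]#[C:7]C(F)(F)F.Clc1ccccc1C[C:9]#[CH:6]`

Begin with the ring in which the bonds change: five atoms, N3, N8 and C7 from `C[N-:3][N+:8]#[C:7]C(F)(F)F`, and C9 and C6 from `Clc1ccccc1C[C:9]#[CH:6]`. Look at what each atom carries. N3 bears the methyl group, C7 bears the trifluoromethyl group, C6 bears a hydrogen, and C9 bears the methylene group that leads to the chlorinated benzene ring. N8 is bonded to both N3 and C7 and takes no new partner. Each of the two ends, N3 and C7, has to find a carbon of the triple bond in the second molecule, and you can pair them in two ways.

One pairing is `C[N-:3][N+:8]#[C:7]C(F)(F)F.Clc1ccccc1C[C:9]#[CH:6]>>C[n:3]1[n:8][c:7](C(F)(F)F)[c:9](Cc2ccccc2Cl)[cH:6]1`: here C7-C9 and N3-C6 form. Its name is the substituted carbon at carbon path: C9, the carbon that carries the substituent, bonds to carbon C7. The other pairing is `C[N-:3][N+:8]#[C:7]C(F)(F)F.Clc1ccccc1C[C:9]#[CH:6]>>C[n:3]1[n:8][c:7](C(F)(F)F)[cH:6][c:9]1Cc1ccccc1Cl`: here C7-C6 and N3-C9 form. C9 now bonds to nitrogen, and this is the substituted carbon at nitrogen path. Two bonds form on either path. C7-N8 and C6-C9 are triple bonds as drawn, and both end up as bonds of the new ring. The two products differ in one place: the methylene group stands on the ring carbon next to C7 in one, and on the ring carbon next to N3 in the other.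

You need two terms from here on: by bond order is meant the Wiberg bond order in the IAO basis, by charge the IAO charge, at B3LYP-D3(BJ)/def2-SVP. Now, what is open? How far have the new bonds come at each transition state? How high is each barrier? Can the calculation tell the two paths apart?

Start with the substituted carbon at carbon path. What does its ring look like at the saddle point? The optimised structure has lengths of 2.40 Å for C7-C9 and 2.33 Å for N3-C6 at the transition state of the substituted carbon at carbon path. And the balance between the two new bonds? At the transition state of the substituted carbon at carbon path, N3-C6 and C7-C9 are about equally far along. Turn now to the substituted carbon at nitrogen path, where the computed ring has lengths of 2.30 Å for C7-C6 and 2.56 Å for N3-C9 at the transition state of the substituted carbon at nitrogen path. Where do these structures stand on their paths? The transition state is early in both paths.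

Now the energies: barriers are counted from the separated molecules; unless something else is named they are given in electronic energy, in the gas phase, at ωB97M-V/def2-TZVP//B3LYP-D3(BJ)/def2-SVP. The calculation finds that the barrier in electronic energy above the separated molecules at ωB97M-V/def2-TZVP//B3LYP-D3(BJ)/def2-SVP in the gas phase on the substituted carbon at carbon path, 9.2 kcal/mol, and that on the substituted carbon at nitrogen path, 8.6 kcal/mol, are about the same. As a gap, the barrier in electronic energy above the separated molecules at ωB97M-V/def2-TZVP//B3LYP-D3(BJ)/def2-SVP in the gas phase of the substituted carbon at nitrogen path and that of the substituted carbon at carbon path lie 0.6 kcal/mol apart, which counts as about the same. The substituted carbon at nitrogen path and the substituted carbon at carbon path lie too close to name a winner.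

What, then, can you compare at the two transition states? Go through the ring atom by atom, and begin at C7, the atom with the trifluoromethyl group: the charge on C7 at the transition state of the substituted carbon at carbon path, -0.08 e, and that at the transition state of the substituted carbon at nitrogen path, -0.07 e, are about the same. Next comes N3, the atom with the methyl group: the charge on N3 at the transition state of the substituted carbon at nitrogen path, -0.19 e, is more negative than that at the transition state of the substituted carbon at carbon path, -0.15 e. And the two carbons of the triple bond? The substituted carbon at carbon path shows a charge of -0.22 e on C6 at the transition state of the substituted carbon at carbon path and a charge of -0.04 e on C9. The substituted carbon at nitrogen path shows a charge of -0.24 e on C6 at the transition state of the substituted carbon at nitrogen path and a charge of -0.01 e on C9.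

What about the two products? The reaction energy in electronic energy between the separate, relaxed molecules of the two sides at ωB97M-V/def2-TZVP//B3LYP-D3(BJ)/def2-SVP in the gas phase on the substituted carbon at nitrogen path, -119.4 kcal/mol, is lower than that on the substituted carbon at carbon path, -118.0 kcal/mol. Lastly, read a second pair of barriers beside the first: the barrier in electronic energy above the separated molecules at B3LYP-D3(BJ)/def2-SVP in the gas phase on the substituted carbon at carbon path, 4.4 kcal/mol, and that on the substituted carbon at nitrogen path, 3.9 kcal/mol, are about the same.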